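`O=[S:9]1(=O)[CH2:1][CH:2]=[CH:5][C@H:3]1c1c(F)c(F)c(F)c(F)c1F>>O=[S:9]=O.Fc1c(F)c(F)c(/[CH:3]=[CH:5]/[CH:2]=[CH2:1])c(F)c1F`

`O=[S:9]1(=O)[CH2:1][CH:2]=[CH:5][C@H:3]1c1ccc(Br)cc1>>O=[S:9]=O.Brc1ccc(/[CH:3]=[CH:5]/[CH:2]=[CH2:1])cc1`

The two reactions shown share their class: either one, taken from left to right as drawn, is a cheletropic loss of sulfur dioxide from a 3-sulfolene to a diene.

The single change between the two structures is the group on C3: the pentafluorophenyl member carries a pentafluorophenyl group there, the 4-bromophenyl member a 4-bromophenyl group. The left-hand side of each reaction is one molecule, a five-membered ring of one sulfur atom and four carbon atoms. In that ring S9 bears two oxygen atoms and is bonded to the methylene carbon C1 and to C3, and a double bond joins C2 to C5. The right-hand side is two molecules: sulfur dioxide, which holds S9 and its two oxygen atoms, and an open chain of the four carbon atoms C1, C2, C5 and C3. For both members, C1-S9 and C3-S9 break. C1-C2 rises to a double bond, C5-C3 rises to a double bond, and C2-C5 drops to a single bond. The changed group sits directly on C3, an atom whose bonds change, on each side. On the left-hand side C3 is a ring atom bonded to S9 and C5; on the right-hand side it is the chain end, doubly bonded to C5. The halogen atoms stand on the aryl ring, away from C3. In the pentafluorophenyl member fluorine occupies all five remaining ring carbons, two of them next to the carbon bonded to C3. In the 4-bromophenyl member one bromine stands on the ring carbon opposite that attachment.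

The same structures, those optimised at B3LYP-D3(BJ)/def2-SVP, are used at both levels; the reaction energies compared are electronic ones, for the gas phase; either member's reaction energy is a difference between the separate, relaxed molecules of the two sides: right-hand side less left-hand side; lower means more negative or less positive, and a lower member is named only where the two differ by more than 1.0 kcal/mol.

Taken at B3LYP-D3(BJ)/def2-SVP, the reaction energy is 2.7 kcal/mol in the pentafluorophenyl member's case and 3.4 kcal/mol in the 4-bromophenyl member's, 0.7 kcal/mol from each other: no lower member is named.

The pentafluorophenyl member has a reaction energy of 6.0 kcal/mol at B3LYP-D3(BJ)/def2-TZVP, the 4-bromophenyl member one of 7.4 kcal/mol, so that the pentafluorophenyl member lies 1.4 kcal/mol lower.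

The 4-bromophenyl member's reaction energy less the pentafluorophenyl member's equals the energy of an exchange on paper, in which the 4-bromophenyl member's reaction runs forwards and the pentafluorophenyl member's backwards.

Between B3LYP-D3(BJ)/def2-SVP and B3LYP-D3(BJ)/def2-TZVP the shifts in reaction energy are +3.3 kcal/mol for the pentafluorophenyl member, +4.0 kcal/mol for the 4-bromophenyl member; the difference between the two changes by 0.7 kcal/mol, from +0.7 kcal/mol to +1.4 kcal/mol.

From 293 reactions of this class 397 pairs were formed and counted: the median sizes are 4.3 kcal/mol for the shift of a reaction energy and 0.5 kcal/mol for the change of a difference; in eight pairs out of ten the change stays at 1.1 kcal/mol or less; of 300 pairs with a lower member at B3LYP-D3(BJ)/def2-SVP, that member is still the lower at B3LYP-D3(BJ)/def2-TZVP in 274, the other one in none, and the call is too close in 26; this pair was itself counted.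

For one more pair from the class, estimate the difference at B3LYP-D3(BJ)/def2-TZVP by the one at B3LYP-D3(BJ)/def2-SVP; eight times out of ten the two lie within 1.1 kcal/mol; of the 300 ranked pairs the ranking survives in 274; one reaction energy alone shifts by 4.3 kcal/mol in the median, at least double the 0.5 kcal/mol of a difference; the counts compare one setting with the other and give no verdict on either level.

Held against that rule, this pair's difference changes by 0.7 kcal/mol, within the rule's 1.1 kcal/mol; and a ranking is possible at B3LYP-D3(BJ)/def2-TZVP (the pentafluorophenyl member lower) but not at B3LYP-D3(BJ)/def2-SVP.

How often such an estimate holds was counted on some computed cases of the class; for further cases it may hold less often.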